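`[CH2:2]=[NH+:8][CH2-:3].COc1cccc([C:4]#[C:9]C)c1`

The ring of atoms in which the bonds change has five members, C2, N8, C3, C4 and C9, and the reaction is `[CH2:2]=[NH+:8][CH2-:3].COc1cccc([C:4]#[C:9]C)c1>>COc1cccc([C:4]2=[C:9](C)[CH2:2][NH:8][CH2:3]2)c1`. N8 stands between the two carbon ends C2 and C3 of one partner; in the other, C4 carries the methoxyphenyl group and C9 a methyl group. As drawn, from left to right, this step is a 1,3-dipolar cycloaddition of an azomethine ylide to an alkyne. Two bonds form, C2-C9 and C3-C4. C2-N8, drawn double, drops to a single bond, and C4-C9, drawn triple, is drawn double in the product.

How high is the barrier of this step? A sceptic asks something else first: which kind of energy is meant, and from which starting point is it counted? A convention has to be fixed: here the level is ωB97M-V/def2-TZVP//B3LYP-D3(BJ)/def2-SVP in the gas phase, energies are told in electronic energy and a barrier is measured from the separated molecules, save where something else is named. The saddle point then stands at a barrier of 3.0 kcal/mol above the separated molecules, in electronic energy at ωB97M-V/def2-TZVP//B3LYP-D3(BJ)/def2-SVP in the gas phase.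

Does a bare electronic energy describe molecules that vibrate? The next kind of energy carries the zero-point vibrations, and it brings a barrier of 4.5 kcal/mol above the separated molecules, in electronic energy with zero-point energy at ωB97M-V/def2-TZVP//B3LYP-D3(BJ)/def2-SVP in the gas phase. What do the thermal terms do to that? The enthalpy count has a barrier of 3.8 kcal/mol above the separated molecules, in enthalpy at ωB97M-V/def2-TZVP//B3LYP-D3(BJ)/def2-SVP in the gas phase.

The next quantity is the one that enters the rate constant in transition state theory: the difference between the transition state and the starting species with the thermal and entropy terms counted in. What does it come to here? With every vibration treated as harmonic, the calculation has a barrier of 16.7 kcal/mol above the separated molecules, in free energy (harmonic, 1 atm) at ωB97M-V/def2-TZVP//B3LYP-D3(BJ)/def2-SVP in the gas phase. Can the low modes be trusted as harmonic? Their separate treatment brings a barrier of 17.1 kcal/mol above the separated molecules, in free energy (low modes after Grimme, 1 atm) at ωB97M-V/def2-TZVP//B3LYP-D3(BJ)/def2-SVP in the gas phase. And which standard state is meant? The other choice of state brings a barrier of 14.8 kcal/mol above the separated molecules, in free energy (harmonic, 1 M) at ωB97M-V/def2-TZVP//B3LYP-D3(BJ)/def2-SVP in the gas phase. With the low modes treated apart, that choice has a barrier of 15.2 kcal/mol above the separated molecules, in free energy (low modes after Grimme, 1 M) at ωB97M-V/def2-TZVP//B3LYP-D3(BJ)/def2-SVP in the gas phase.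

Every barrier so far starts from the separated molecules. Is that the right zero? The complex of the two partners is a minimum of its own, at the reactant end of the path. Here the saddle point stands at a barrier of 8.7 kcal/mol above the complex of the two partners, in electronic energy at ωB97M-V/def2-TZVP//B3LYP-D3(BJ)/def2-SVP in the gas phase. The same zero in free energy brings a barrier of 12.9 kcal/mol above the complex of the two partners, in free energy (harmonic, 1 M) at ωB97M-V/def2-TZVP//B3LYP-D3(BJ)/def2-SVP in the gas phase. How far apart do the two zeros lie? Counted from the complex of the two partners the barrier in electronic energy at B3LYP-D3(BJ)/def2-SVP in the gas phase is 7.4 kcal/mol higher than counted from the separated molecules. One caution: in a basis of this size each partner borrows the other's basis functions once the two are close, which lowers the complex and the transition state by a few kcal/mol against the separated molecules (basis-set superposition).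

Where does the step lead? The step has a reaction energy that comes to -79.0 kcal/mol between the minima at the two ends of the path, in electronic energy at ωB97M-V/def2-TZVP//B3LYP-D3(BJ)/def2-SVP in the gas phase. The geometry method gives a reaction energy that comes to -71.7 kcal/mol between the minima at the two ends of the path, in electronic energy at B3LYP-D3(BJ)/def2-SVP in the gas phase.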